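`CO[C:5]1=[C:2](C)[CH2:9]C[CH2:6]1>>CO[C:5]1=[CH:6]C[CH:9]=[C:2]1C.[H][H]`

`CC(=O)O[C:5]1=[C:2](C)[CH2:9]C[CH2:6]1>>CC(=O)O[C:5]1=[CH:6]C[CH:9]=[C:2]1C.[H][H]`

Taken from left to right as drawn, each of the two reactions is a loss of dihydrogen from a five-membered ring (a 1,4-elimination across the ring).

Shared by the methoxy member and the acetoxy member: the left-hand side is one molecule, a ring of five carbons with one double bond and a methyl group, and the right-hand side is two molecules, the ring with two double bonds plus dihydrogen. On the left, the ring double bond is C2-C5, the methyl group stands on C2, and one unlabelled ring carbon links C9 and C6.

Bond changes, the same for both. H9-H6 forms, and this new bond is the dihydrogen molecule. H9-C9 breaks. C6-H6 breaks. C9-C2 rises to a double bond. C5-C6 rises to a double bond. C2-C5 drops to a single bond.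

The one group that is changed stands on C5: a methoxy group in the methoxy member, an acetoxy group in the acetoxy member, bonded through an oxygen on each side of the reaction. That puts it directly on an atom whose bonds change. C6, the carbon carrying H6 on the left, is bonded to C5. C9, the carbon carrying H9, is bonded to C2 and stands two ring bonds from C5.

The structures of reactants and products were optimised once, in the gas phase, and both media use them; one definition serves both members: right-hand side less left-hand side, taken between the separate, relaxed molecules of the two sides; what is compared throughout is the electronic reaction energy at B3LYP-D3(BJ)/def2-SVP; lower means further towards the negative; at 1.0 kcal/mol or less apart, two reaction energies are too close to call.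

The methoxy member's reaction energy in the gas phase amounts to 29.2 kcal/mol, the acetoxy member's to 32.7 kcal/mol: a difference of 3.5 kcal/mol, and the methoxy member lies lower.

The methoxy member has a reaction energy of 28.8 kcal/mol in a conductor-like polarizable continuum model of toluene, the acetoxy member one of 32.4 kcal/mol; the methoxy member's reaction energy is the lower of the two, by 3.6 kcal/mol.

The difference, the acetoxy member's reaction energy less the methoxy member's, is itself a reaction energy: that of a formal exchange, the acetoxy member's reaction run forwards and the methoxy member's run backwards.

The shifts from the gas phase to the conductor-like model of toluene are -0.4 kcal/mol (the methoxy member) and -0.3 kcal/mol (the acetoxy member): the difference goes from +3.5 kcal/mol to +3.6 kcal/mol, a change of 0.1 kcal/mol.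

From 215 reactions of this class 247 pairs were formed and counted: the median sizes are 0.6 kcal/mol for the shift of a reaction energy and 0.1 kcal/mol for the change of a difference; in eight pairs out of ten the change stays at 0.2 kcal/mol or less; a lower member is named in the gas phase in 97 pairs; in the conductor-like model of toluene that member stays lower in 94, gives way in none, and the call is too close in 3; this pair was itself counted for the class.

Given a further pair from this class, carry the difference in the gas phase over unchanged; eight times out of ten the difference in the conductor-like model of toluene lies within 0.2 kcal/mol of that; in 94 of the 97 ranked pairs the lower member stays the same; a difference changes by 0.1 kcal/mol in the median, a reaction energy on its own shifts by 0.6 kcal/mol: at least twice as much; the 0.2 kcal/mol reflects how the differences scatter, not how accurate the continuum model is.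

The rule, applied to this pair, misses by 0.1 kcal/mol, within the 0.2 kcal/mol allowed; the ranking is the same both times: the methoxy member lies lower in the gas phase and in the conductor-like model of toluene.

How often such an estimate holds was counted on some computed cases of the class; for further cases it may hold less often.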